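I take the reaction as drawn: `c1c(Cl)ccc(Sc2c([nH]nn2)[C@]([O-:3])(OCC(F)(F)F)[NH+:9]2CCCC2)c1.c1[nH:1][c:4](=[O:2])ccc1>>FC(CO[C@]([N:9]1CCCC1)(c1c(Sc2ccc(Cl)cc2)nn[nH]1)[OH:3])(F)F.c1ccc[n:1][c:4]1[OH:2]`. The forecaster thought of the pyridone as a shuttle with two arms. As drawn, the step is a proton relay via 2-pyridone which converts a zwitterionic tetrahedral adduct into the neutral one. I read the structures now and commit to what they show. The pyridone is a six-membered ring. H1 is bonded to N1 of that ring, and O2 is its carbonyl oxygen on C4. The substrate has a formal negative charge on O3 and a formal positive charge on N9, and H9 is bonded to N9. Two bonds form: O3-H1 and H9-O2. Two bonds break: N9-H9 and N1-H1.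

Now the expectations. The forecaster reasoned that these separated charges should be poorly stabilised in the gas phase. It concluded that the reactant should be high in energy. It thought the trifluoroethoxy group and the triazole should lower the basicity of O3 somewhat. It judged that O3 should remain a strong base toward the pyridone hydrogen. The same groups should make H9 more acidic. The forecaster reasoned that collapsing the charges should release far more energy than the hydroxy tautomer costs. It expected a strongly downhill step. The forecaster assumed that the partners should lie preorganised in a well-aligned cyclic arrangement with short contacts. Heavy atoms should need to move only slightly. The forecaster concluded that the barrier should reflect that ease. It reasoned that an exothermic step should put the transition state early with respect to H9. It expected N9-H9 to be only moderately stretched. It expected H9-O2 to be long.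

I turn to the calculation. The neural network potential OrbMol v2 gave the energies and structures. Gas-phase electronic energy is meant, measured from the minimum at the start of the path; at the reactant end the molecules form a single complex. I ask for the height first. The relay costs a barrier of 5.1 kcal/mol. The blind guess of 3.0 kcal/mol for the barrier was 2.1 kcal/mol too low. The start is one located arrangement of the partners, in one conformer, which need not be the lowest.

Next I look at the bonds. The bond orders are Wiberg's, by GFN2-xTB. I begin with H1. The calculation gives N1-H1 of length 1.05 Å at the path's start. The saddle point shows an N1-H1 separation of 1.35 Å in the transition structure and a bond order of 0.36 for N1-H1. On the oxygen side of H1 I find O3-H1 of length 1.15 Å in the transition state and a bond order of 0.51 for O3-H1. The carbonyl bond of the pyridone comes next, with a bond order of 1.36 for O2-C4.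

Now H9. The optimised structure has an N9-H9 separation of 1.05 Å at the start of the path. The saddle point has a bond order of 0.66 for N9-H9 in the transition structure and an N9-H9 distance of 1.11 Å in the transition state. The guess of 1.18 Å for N9-H9 turned out 0.07 Å too long. I go over to O2. Here I read a bond order of 0.23 for H9-O2 and an H9-O2 distance of 1.44 Å in the transition state. The forecast of 1.40 Å for H9-O2 lay 0.04 Å too short. The potential aims to copy ωB97M-V in def2-TZVPD. The energy of the saddle point was lowered by three tenths of a kcal/mol, to agree with DFT on related steps. Electronic energies include no zero-point energy, while a hydrogen moves in this step.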